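`COc1ccc(N=[C:1]=[N:5]C)cc1.[O:6]=[CH:7][OH:4]>>COc1ccc(/N=[C:1](/[NH:5]C)[O:6][CH:7]=[O:4])cc1`

`COC(=O)c1ccc(N=[C:1]=[N:5]C)cc1.[O:6]=[CH:7][OH:4]>>COC(=O)c1ccc(/N=[C:1](/[NH:5]C)[O:6][CH:7]=[O:4])cc1`

Taken from left to right as drawn, each of the two reactions is an addition of a carboxylic acid to a carbodiimide over a ring of six, giving the O-acylisourea.

One group is changed between the two drawings: the 4-methoxyphenyl member has a methoxy group on its benzene ring, and the 4-(methoxycarbonyl)phenyl member has a methoxycarbonyl group at that same ring position. On the left-hand side of each reaction stand two molecules, a carbodiimide and formic acid. C1 is the central carbon of the carbodiimide; N5 is its nitrogen with the methyl group, and the other nitrogen on C1 bears the substituted ring. In formic acid, C7 carries the carbonyl oxygen O6 and the hydroxyl oxygen O4, with H4 on O4. On the right-hand side of each reaction stands one molecule, the O-acylisourea. The bonds that change are the same in both reactions. Two bonds are new: N5-H4 forms, and C1-O6 forms. O4-H4 breaks. N5-C1 drops to a single bond. O6-C7 drops to a single bond and C7-O4 rises to a double bond, so O4 is the carbonyl oxygen of the right-hand side and O6 links C7 to C1. The changed group stands on the ring carbon opposite the carbon bonded to the unlabelled nitrogen on C1, on the left-hand side and on the right-hand side alike. That places it further off: it is on none of the atoms whose bonds change and next to none of them, with the ring and that nitrogen lying between it and C1.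

The reaction energies compared are electronic ones, from the single level B3LYP-D3(BJ)/def2-SVP; right-hand side less left-hand side, taken between the separate, relaxed molecules of the two sides: that is either member's reaction energy; the structures of reactants and products were optimised once, in the gas phase, and both media use them; a difference of 1.0 kcal/mol or less is too close to call; above that, the lower reaction energy is the more negative or less positive one.

Taken in the gas phase, the reaction energy is -19.6 kcal/mol in the 4-methoxyphenyl member's case and -20.7 kcal/mol in the 4-(methoxycarbonyl)phenyl member's: a difference of 1.1 kcal/mol, and the 4-(methoxycarbonyl)phenyl member lies lower.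

The 4-methoxyphenyl member's reaction energy in a conductor-like polarizable continuum model of acetonitrile amounts to -16.4 kcal/mol, the 4-(methoxycarbonyl)phenyl member's to -17.9 kcal/mol: a difference of 1.5 kcal/mol, and the 4-(methoxycarbonyl)phenyl member lies lower.

The difference, the 4-(methoxycarbonyl)phenyl member's reaction energy less the 4-methoxyphenyl member's, is what a formal exchange would cost or give: the 4-(methoxycarbonyl)phenyl member's reaction forwards together with the 4-methoxyphenyl member's backwards.

The 4-methoxyphenyl member's reaction energy shifts by +3.2 kcal/mol between the gas phase and the conductor-like model of acetonitrile; the 4-(methoxycarbonyl)phenyl member's shifts by +2.8 kcal/mol; the difference reads -1.1 kcal/mol in the gas phase and -1.5 kcal/mol in the conductor-like model of acetonitrile and so changes by 0.4 kcal/mol.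

From 38 reactions of this class 38 pairs were formed and counted: one reaction energy shifts by 3.5 kcal/mol and a pair's difference by 0.2 kcal/mol (median sizes); in eight pairs out of ten the difference changes by 0.5 kcal/mol at most; ranking is possible in the gas phase for 11 pairs: in the conductor-like model of acetonitrile the ranking comes out the same in 11, opposite in none, too close to call in none; this pair is one of the pairs counted for the class.

On a further pair from this class, estimate the difference in the conductor-like model of acetonitrile by the one in the gas phase; eight times out of ten the two lie within 0.5 kcal/mol; the ranking is kept in 11 of 11 ranked pairs; a difference changes by 0.2 kcal/mol in the median, a reaction energy on its own shifts by 3.5 kcal/mol: at least twice as much; what is measured is the change of medium, not the error of the continuum model.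

This pair: a change of 0.4 kcal/mol in the difference, within the 0.5 kcal/mol that covers eight pairs in ten; in the gas phase as in the conductor-like model of acetonitrile, the lower reaction energy belongs to the 4-(methoxycarbonyl)phenyl member.

How often such an estimate holds was counted on some computed cases of the class; for further cases it may hold less often.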